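Bonds to make and break in `FC(F)(F)[C:7]1=[C:6](c2ncco2)[CH2:9][N:8]=[N:2][CH2:5]1>>FC(F)(F)[C:7]([C:6](c1ncco1)=[CH2:9])=[CH2:5].[N:8]#[N:2]`: C9-N8 and C5-N2 break, and those are the only two that go outright. No bond forms between atoms that start apart, and everything else is a change of order. C9-C6 rises to a double bond, C7-C5 rises to a double bond, N2-N8 rises to a triple bond, and C6-C7 drops to a single bond.

Now the reactant itself. It is a six-membered ring; walking round it gives C7, C6, C9, N8, N2, C5 and back to C7. The ring holds two double bonds, C7-C6 and N8-N2. C9 and C5 are the two methylene carbons, and each links one alkene carbon to one nitrogen. C7 bears the trifluoromethyl group. C6 bears the oxazole ring, joined through the carbon between its oxygen and its nitrogen. Neither group has a bond on my list of changes, so both come through untouched.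

Note that the ring is unsymmetrical as drawn: C9 is attached to the carbon with the oxazole ring, C5 to the carbon with the trifluoromethyl group. So C9-N8 and C5-N2 are two different bonds, even though both join a methylene carbon to a nitrogen.

No hydrogen moves. C9 and C5 keep their two hydrogens each and end as the terminal carbons of the diene, whose chain runs C9, C6, C7, C5. The two nitrogens leave as dinitrogen, so one molecule gives two.

Pair count as drawn: the two carbon-nitrogen bonds and the second bond of C6-C7 give up three pairs, and C9-C6, C7-C5 and N2-N8 take one each.

How high is the barrier for this ring to come apart?

Each number in a solvent rests on single points at the gas-phase geometries, in electronic energy at B3LYP-D3(BJ)/def2-SVP, and is set against the gas phase; the barrier is counted from the minimum at the reactant end of the path; up to 0.5 kcal/mol counts as about the same.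

The calculation gives this loss of dinitrogen a barrier of 10.8 kcal/mol in the gas phase.

Acetonitrile raises the barrier by 1.7 kcal/mol in the conductor-like model and raises it by 2.6 kcal/mol in SMD.

Toluene raises the barrier by 1.0 kcal/mol in the conductor-like model and raises it by 1.6 kcal/mol in SMD.

Acetonitrile leaves the barrier 0.7 kcal/mol above where toluene leaves it, both in the conductor-like model.

Charges are IAO charges.

The labelled atoms are C5, C6, C7, C9, N2 and N8, the ring atoms of the reactant as drawn: at them C9-N8 and C5-N2 break, C9-C6 and C7-C5 rise to double bonds, N2-N8 rises to a triple bond and C6-C7 drops to a single bond.

At the transition state the labelled atoms bear about as much charge, signs aside, as at the reactant end of the path.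

Of every 100 steps computed alike whose labelled atoms bear about as much charge, signs aside, at the transition state, acetonitrile in the conductor-like model lowers the barrier in 54, leaves it about the same in 33 and raises it in 13: this step is one of the 13 with the higher barrier; in SMD acetonitrile raises this step's barrier.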